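Notes to self on `C[C:4](C)([C:3](=O)O)[CH:2]=[C:6]=O>>C[C:4](C)=[CH:2][C:6](=O)[C:3](=O)O`, forecast against calculation.

On seeing `CC(C)(C=C=O)C(=O)O` and `CC(C)=CC(=O)C(=O)O`, the forecaster pictured the carboxyl carbon hopping over in one motion. It would leave the carbon with the two methyl groups and land on the central ketene carbon. The forecaster reasoned that a carboxyl carbon should migrate comparatively well, since its own carbonyl could take up electron density from the breaking bond while the new bond is made. The forecaster thought the two methyl groups would help, because the carbon they sit on should take on some cationic character as its bond to the migrating carbon stretches. The central ketene carbon was expected to be electrophilic, so the forecaster judged the approach to it favourable. Against all this, the forecaster argued that the tight ring at the saddle point should cost energy. It reasoned that a whole carbon-carbon single bond would have to be given up as well. Weighing the two sides, the forecaster guessed a barrier that would be neither easy nor prohibitive. For the geometry, both partial bonds were expected to be stretched to similar lengths. The forecaster thought the forming one should be the shorter of the two, since the ketene carbon would be the more eager partner. With making and breaking pictured as roughly midway, the forecaster concluded that the saddle point would be central.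

What the drawings alone say, for bookkeeping. In the reactant C4 carries two methyl groups, the acid carbon C3 and the ketene end C2, and C2 is double bonded to C6. C4-C3 breaks. C3-C6 forms. C4-C2 rises to a double bond, and C2-C6 drops to a single bond. The product has the acid group sitting on the new ketone carbon C6. The reacting atoms C4, C2, C6 and C3 form a ring of four atoms at the transition state.

Now the computed side, geometry to begin with. On the shape of the path, the path runs in one stage, and the saddle point has a single imaginary frequency of 834i cm-1. The new bond comes out with C3-C6 at 1.99 Å at the transition state, against C3-C6 at 1.53 Å at the product end of the path. For this distance, the blind forecast of 2.05 Å for C3-C6 at the transition state was 0.06 Å too long, which counts as a hit. The bond being given up starts with C4-C3 at 1.53 Å at the reactant end of the path and the optimised saddle point has C4-C3 at 2.20 Å at the transition state. The forecast of 2.10 Å for C4-C3 was 0.10 Å too short, which counts as a hit. Side by side, C3-C6 at the transition state, 1.99 Å, is shorter than C4-C3, 2.20 Å.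

Next question: what does the motion along the imaginary mode consist of? Here C3-C6 makes up 70% of the stretching of the two forming and breaking bonds in the imaginary mode, while C4-C3 makes up 30% of the stretching of the two forming and breaking bonds in the imaginary mode.

Then how far the bonding has come. A convention to note: bond orders are Wiberg bond orders in the IAO basis and charges are IAO charges, at B3LYP-D3(BJ)/def2-SVP. The two partial bonds show a bond order of 0.40 for C3-C6 at the transition state and a bond order of 0.30 for C4-C3. The two bonds of the carbon chain show a bond order of 1.21 for C4-C2 and a bond order of 1.48 for C2-C6. In terms of progress, C3-C6 has made 45% of its change in bond order, and C4-C3 has made 68% of its change in bond order. Averaged out, on average the two forming and breaking bonds stand at 56% of their change in bond order, with a synchronicity of 0.80 at the transition state. As to where the saddle point lies on the path, the blind forecast that the transition state would be central holds: the saddle point is central.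

Charges, each atom at both places, just to have them on file. C3 goes from a charge of 0.52 e on C3 at the reactant end of the path to a charge of 0.36 e on C3 at the transition state. C4 goes from a charge of 0.02 e on C4 at the reactant end of the path to a charge of 0.19 e on C4 at the transition state. C6 goes from a charge of 0.43 e on C6 at the reactant end of the path to a charge of 0.35 e on C6 at the transition state.

Finally the energies. Convention for these: barriers are counted from the minimum at the reactant end of the path; unless something else is named they are given in electronic energy, in the gas phase, at ωB97M-V/def2-TZVP//B3LYP-D3(BJ)/def2-SVP. Between the two ends the calculation finds a 1.9 kcal/mol reaction energy in electronic energy between the minima at the two ends of the path at ωB97M-V/def2-TZVP//B3LYP-D3(BJ)/def2-SVP in the gas phase. The climb to the saddle point comes out as a 75.7 kcal/mol barrier in electronic energy above the minimum at the reactant end of the path at ωB97M-V/def2-TZVP//B3LYP-D3(BJ)/def2-SVP in the gas phase. On that height, the blind forecast of 38.0 kcal/mol for the barrier in electronic energy above the minimum at the reactant end of the path at ωB97M-V/def2-TZVP//B3LYP-D3(BJ)/def2-SVP in the gas phase was 37.7 kcal/mol too low.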